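Which groups sit on or next to the reacting atoms in `CCC[B:6](CCC)[CH2:1][C:7](C)=[O:5]>>CCC[B:6](CCC)[O:5][C:7](C)=[CH2:1]`? As drawn, from left to right, this step is a 1,3-shift of boron from carbon to oxygen in an alpha-boryl ketone.

What does the left side hold? Boron, B6, carries two unbranched propyl groups, each joined through its end carbon, and its third bond goes to C1. C1 is a methylene carbon with two hydrogens, and its other neighbour is C7, the carbonyl carbon of the ketone. C7 bears a methyl group and is double-bonded to O5, a terminal oxygen with C7 as its one neighbour.

What does the right side hold? This molecule is a boron enolate. O5 now bridges B6 and C7, and C1 is the terminal methylene end of a carbon-carbon double bond. The methyl group on C7 places this double bond at a carbon with two further substituents, the methyl group and O5.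

Which bonds are new on the product side, and which are gone? B6-O5 forms. B6-C1 breaks. C1-C7 rises to a double bond. C7-O5 drops to a single bond. Neither molecule carries a formal charge, and neither contains a ring.

One set of geometries, optimised at B3LYP-D3(BJ)/def2-SVP, serves both levels; electronic energies in the gas phase are used throughout; each reaction energy is taken between the reactant and the product, each at its lowest located minimum.

At M06-2X/def2-TZVP this step's reaction energy is -19.3 kcal/mol; at ωB97M-V/def2-TZVP it is -17.0 kcal/mol: a shift of +2.3 kcal/mol.

In this class, with 68 steps counted, the median shift is +2.8 kcal/mol, with eight of ten between +2.5 kcal/mol and +3.6 kcal/mol; this step, one of those counted, lies under that span.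

For a further step of this class, add 2.8 kcal/mol to its reaction energy at M06-2X/def2-TZVP to estimate the one at ωB97M-V/def2-TZVP, allowing 0.8 kcal/mol, as far as that span reaches from the median; what the margin covers is the shift's spread among the counted steps, not the error of either level.

On this step: -19.3 kcal/mol plus 2.8 kcal/mol gives -16.5 kcal/mol; the value computed at ωB97M-V/def2-TZVP is -17.0 kcal/mol; the difference, 0.5 kcal/mol, is inside the margin; since the margin is the span's longer side, a step beyond the end nearer the median can still lie inside it.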